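`c1ccc(O[CH2:5][C:8][Cl:1])cc1`

Chlorine Cl1 stands on C8 and a phenoxy group stands on the neighbouring carbon C5 in the step as drawn: `c1ccc(O[CH2:5][C:8][Cl:1])cc1>>c1ccc(O/[CH:5]=[CH:8]\[Cl:1])cc1`. The step drawn here, read from left to right, is a 1,2-shift of hydrogen in a singlet carbene.

The reactant, `[Cl:1][C:8][CH2:5]Oc1ccccc1`, is a phenyl ether with a two-carbon chain on its oxygen. The phenyl ring has six carbons and takes no part in the bond changes. The oxygen joins that ring to C5. C5 is a methylene carbon: beside the oxygen it carries two hydrogens, one of them named H5, and its remaining bond goes to C8. C8 has two neighbours as drawn, C5 and Cl1, and carries no hydrogen. It is the carbene centre, and chlorine is the one group on it. The phenoxy group therefore stands on the carbon that gives up the hydrogen, and the chlorine on the carbon that receives it.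

Two bonds to hydrogen are involved, and both concern the same atom, H5. The H5-C5 bond breaks. The H5-C8 bond forms. C5-C8 rises to a double bond. As drawn, Cl1 stays on C8 and the oxygen stays on C5. The product, `[Cl:1]/[CH:8]=[CH:5]\Oc1ccccc1`, is new in that carbon-carbon double bond and in the hydrogen on C8: C5 now bears the oxygen and one hydrogen, and C8 bears Cl1 and the former H5, with the chlorine and the oxygen drawn on the same side of the double bond.

In this class one molecule passes through the saddle point; level, geometries and harmonic frequencies: B3LYP-D3(BJ)/def2-SVP, gas phase; both barriers count from the reactant at its lowest located minimum. Vibrations keep half a quantum each even at absolute zero: the zero-point energy; its change on the way to the saddle point goes into the barrier. This reaction's barrier: 7.7 kcal/mol in electronic energy, 5.8 kcal/mol with zero-point energy; the correction is -1.9 kcal/mol. Over 117 counted reactions of the class: a median of -2.0 kcal/mol, -2.6 kcal/mol to -1.6 kcal/mol for four in five. A margin of 0.6 kcal/mol around the electronic barrier less 2.0 kcal/mol took in at least four in five of these reactions: keep it for a further reaction. What the median correction gives here, 5.7 kcal/mol, misses the computed 5.8 kcal/mol by 0.1 kcal/mol: inside the margin.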